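Notes on this ring closure; start at the reactant end, where the chain is still open. The molecule is `C[C:9](/[CH:8]=[N:4]/c1ccc(-c2ccco2)cc1)=[N+:5]=[N-:6]`. Reading along it: a methyl group is on C9, and C9 carries the diazo unit, with N5 attached to C9 and N6 as the terminal nitrogen. C9 is also joined to C8. C8 bears one hydrogen and is double-bonded to N4, the imine nitrogen. N4 carries a phenyl ring, and that ring has a furan ring on the position opposite N4. Formal charges as drawn: plus on N5, minus on N6. N4 and N6 share no bond here.

Now the step as drawn: `C[C:9](/[CH:8]=[N:4]/c1ccc(-c2ccco2)cc1)=[N+:5]=[N-:6]>>C[c:9]1[cH:8][n:4](-c2ccc(-c3ccco3)cc2)[n:6][n:5]1`. The step drawn here, read from left to right, is a ring closure of an alpha-diazoimine to a 1,2,3-triazole.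

The product `C[c:9]1[cH:8][n:4](-c2ccc(-c3ccco3)cc2)[n:6][n:5]1` has a five-membered ring. That ring runs through C9, C8, N4, N6 and N5. One bond forms, N4-N6, and no bond breaks. The terminal nitrogen N6 ends up on the imine nitrogen N4, so the chain becomes a ring. C9 keeps its methyl group and N4 keeps its phenyl ring, both now as substituents on the new ring. The phenyl and furan rings look the same on both sides of the arrow.

A note on terms: bond orders are Wiberg bond orders in the IAO basis. In the drawing, C8-C9 rises to a double bond, and N4-C8 and N5-C9 each drop to a single bond.

The drawing says nothing on energy, and that is where the calculation comes in. For the energies, what follows is electronic energy at B3LYP-D3(BJ)/def2-SVP in the gas phase wherever nothing else is named, with each barrier counted from the minimum at the reactant end of the path.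

The pair to look at along the path is N4 and N6. 25% into the stretch of the path in which the bonds change, the electronic energy at B3LYP-D3(BJ)/def2-SVP in the gas phase stands at 6.5 kcal/mol above the minimum at the reactant end of the path; N4-N6 is 2.34 Å long (bond order 0.27).

Where does the transition state lie? The transition state comes at 28% of the stretch of the path in which the bonds change, and judged by how far the bond changes have come, the transition state is early. Along the path the bonds change in one stage.

How high is the barrier to this ring closure? The climb comes out as a barrier in electronic energy above the minimum at the reactant end of the path at B3LYP-D3(BJ)/def2-SVP in the gas phase that comes to 6.6 kcal/mol. Next to it stands a barrier in electronic energy above the minimum at the reactant end of the path at ωB97M-V/def2-TZVP//B3LYP-D3(BJ)/def2-SVP in the gas phase that comes to 8.9 kcal/mol.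

Where along the path does the change in N4-N6 reach its midpoint? N4-N6 is half changed at 63% of the stretch of the path in which the bonds change.

The same pair again, N4 and N6, with the ring closing: 76% into the stretch of the path in which the bonds change, the electronic energy at B3LYP-D3(BJ)/def2-SVP in the gas phase stands at 0.7 kcal/mol below the minimum at the reactant end of the path; N4-N6 is 1.72 Å long (bond order 0.83).

The point at 76% of that stretch is not the path's end: its energy stands 20.2 kcal/mol above the minimum at the product end of the path. The calculation puts the whole step at a reaction energy in electronic energy between the minima at the two ends of the path at B3LYP-D3(BJ)/def2-SVP in the gas phase that comes to -20.9 kcal/mol.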